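`COC[n:1]1[n:2][c:6](C)[o:7][c:4]1=O`

Two bonds have to be broken, C6-O7 and N1-C4, and no bond has to be made between atoms that are unbonded in the reactant: `COC[n:1]1[n:2][c:6](C)[o:7][c:4]1=O>>COC[N-:1][N+:2]#[C:6]C.O=[C:4]=[O:7]`. As drawn, from left to right, this step is a loss of carbon dioxide from a 1,3,4-oxadiazol-2(3H)-one to a nitrile imine. The reactant `COC[n:1]1[n:2][c:6](C)[o:7][c:4]1=O` is a five-membered ring of N1, N2, C6, O7 and C4, in that sequence, so the ring holds two nitrogen atoms, two carbon atoms and one oxygen atom. As drawn, N2 is doubly bonded to C6, O7 links C6 to C4, and a single bond from C4 to N1 closes the ring. C4 carries an exocyclic carbonyl oxygen. C6 carries a methyl group. N1 carries a methoxymethyl group, attached through its methylene carbon. No ring atom bears a hydrogen, and the reactant has no formal charges.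

C6-O7 breaks, and O7 stays on C4. N1-C4 breaks, and the ring is gone: C4 departs with both of its oxygen atoms. C4-O7 rises to a double bond in `O=[C:4]=[O:7]`, where C4 is doubly bonded to O7 and to the former carbonyl oxygen. C6-N2 rises to a triple bond in the open chain `C[C:6]#[N+:2][N-:1]COC`. In this chain, N2 bears a formal positive charge and N1 a formal negative charge, and N1 has the methoxymethyl group as its one substituent beyond N2. On geometries from B3LYP-D3(BJ)/def2-SVP throughout: electronic energies in the gas phase, with barriers from the reactant at its lowest located minimum. At B3LYP/def2-SVP this step's barrier is 52.9 kcal/mol, at B3LYP-D3(BJ)/def2-SVP 52.7 kcal/mol: a move by -0.2 kcal/mol. Over 83 steps of the class, computed alike, that change has a median of +0.1 kcal/mol; its middle eight tenths run from -0.2 kcal/mol to +0.2 kcal/mol: this step lies at the lower edge of that span. The class's median move, +0.1 kcal/mol, is small: what counts on a next step of this class computed alike is the allowance: the barrier at B3LYP/def2-SVP with the median added came within 0.3 kcal/mol of the barrier at B3LYP-D3(BJ)/def2-SVP in eight of ten or more of these steps. For this step the sum is 53.0 kcal/mol and the barrier at B3LYP-D3(BJ)/def2-SVP 52.7 kcal/mol: 0.3 kcal/mol apart, within the allowance; taken as it is, the barrier at B3LYP/def2-SVP misses that at B3LYP-D3(BJ)/def2-SVP by 0.2 kcal/mol; this step is itself among the 83 steps counted.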